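Read off the drawn structures, the two partners of this cycloaddition are heavily decorated at the reacting carbons. In `CC(=O)N[c:1]1o[cH:8][cH:5][cH:3]1` the five-membered ring holds one oxygen, and that oxygen is bonded to both C1 and C8. C1 carries the nitrogen of the acetamide group, whereas C8, C5 and C3 each carry a hydrogen. In `N#C/[CH:6]=[CH:7]/C#N` every alkene carbon, C6 and C7 alike, bears one cyano group and one hydrogen, and the two cyano groups are drawn on opposite sides of the double bond.

The product `CC(=O)N[C@:1]12O[C@H:8]([CH:5]=[CH:3]1)[C@H:7](C#N)[C@H:6]2C#N` shows what must happen. C1-C6 forms and C8-C7 forms. C1-C3 drops to a single bond, C5-C8 drops to a single bond, and C6-C7 drops to a single bond, while C3-C5 rises to a double bond. The oxygen remains bonded to C1 and C8 and thereby becomes a bridge in the bicyclic product. At the saddle point the reacting atoms form a ring of six atoms. The saddle point and the minima on both sides were optimised at B3LYP-D3(BJ)/def2-SVP in the gas phase, and every other level treated below is a single point on those geometries.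

Two questions are open. How high is the barrier of this step? By how much does that number differ when another level is applied to the same structures? For the convention, what follows is electronic energy at B3LYP-D3(BJ)/def2-SVP in the gas phase wherever nothing else is named, with each barrier counted from the separated molecules.

The shifts are taken before the barriers themselves, starting with the levels that share the name of the geometry's own level. In the calculation, set against B3LYP-D3(BJ)/def2-SVP, B3LYP/def2-SVP//B3LYP-D3(BJ)/def2-SVP raises the barrier, counted from the separated molecules, by 10.8 kcal/mol, both in electronic energy in the gas phase. With the other basis set, set against B3LYP-D3(BJ)/def2-SVP, B3LYP/6-31G(d)//B3LYP-D3(BJ)/def2-SVP raises the barrier, counted from the separated molecules, by 9.8 kcal/mol, both in electronic energy in the gas phase (this shift includes the effect of dropping the dispersion correction). Two levels with different names remain. For the former of these, set against B3LYP-D3(BJ)/def2-SVP, PBE0-D3(BJ)/def2-TZVP//B3LYP-D3(BJ)/def2-SVP lowers the barrier, counted from the separated molecules, by 1.2 kcal/mol, both in electronic energy in the gas phase. For the latter, set against B3LYP-D3(BJ)/def2-SVP, ωB97X-D/def2-SVP//B3LYP-D3(BJ)/def2-SVP raises the barrier, counted from the separated molecules, by 1.8 kcal/mol, both in electronic energy in the gas phase.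

These statements concern this one saddle point and these levels only. What remains is the full set of barriers for the step, where the barrier in electronic energy above the separated molecules in the gas phase, always with the saddle point and the minima on both sides as optimised at B3LYP-D3(BJ)/def2-SVP, comes to 4.8 kcal/mol at B3LYP-D3(BJ)/def2-SVP, 14.7 kcal/mol at B3LYP/6-31G(d), 15.7 kcal/mol at B3LYP/def2-SVP, 3.8 kcal/mol at B3LYP-D3(BJ)/6-31G(d), 3.6 kcal/mol at PBE0-D3(BJ)/def2-TZVP and 6.6 kcal/mol at ωB97X-D/def2-SVP.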